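`C[Si](C)(C)[C:2]#[N+:9][O-:3].CC/[CH:1]=[CH:4]/C=O`

We begin with the bonds. C2-C4 forms and O3-C1 forms; those are the two new bonds. On the side of `C[Si](C)(C)[C:2]#[N+:9][O-:3]`, C2 carries the trimethylsilyl group and is drawn with a triple bond to N9, and N9 carries the oxygen O3. On the side of `CC/[CH:1]=[CH:4]/C=O`, C1 bears the ethyl group and C4 bears the aldehyde group. In the product `CC[C@@H:1]1[O:3][N:9]=[C:2]([Si](C)(C)C)[C@H:4]1C=O` the C2-N9 bond drops to a double bond, and the C4-C1 bond drops to a single bond. The silyl carbon ends up joined to the carbon next to the aldehyde, and the oxygen ends up on the carbon with the ethyl group. At the saddle point the reacting atoms form a ring of five atoms, and the aldehyde's carbonyl group is s-trans to the reacting double bond beside it.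

Now we need a convention before anything goes on the board: unless something else is named, an energy here is an electronic energy at B3LYP-D3(BJ)/def2-SVP in the gas phase, and a barrier is counted from the separated molecules. All the geometries come from that level, the saddle point's and those of the minima on both sides; every other level is a single point on them.

How high is the barrier at the geometry's own level? The calculation finds a barrier in electronic energy above the separated molecules at B3LYP-D3(BJ)/def2-SVP in the gas phase that comes to 9.1 kcal/mol. And what does ring closure return? We write down a reaction energy in electronic energy between the separate, relaxed molecules of the two sides at B3LYP-D3(BJ)/def2-SVP in the gas phase that comes to -26.0 kcal/mol.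

What happens to the number when we keep these structures and change the level? We start with the neighbours that share the name of the geometry's level and differ in the basis set. With the Pople set we get a barrier in electronic energy above the separated molecules at B3LYP-D3(BJ)/6-31G(d)//B3LYP-D3(BJ)/def2-SVP in the gas phase that comes to 7.4 kcal/mol. As for the shift, in electronic energy in the gas phase, the change from B3LYP-D3(BJ)/def2-SVP to B3LYP-D3(BJ)/6-31G(d)//B3LYP-D3(BJ)/def2-SVP lowers the barrier, counted from the separated molecules, by 1.7 kcal/mol. The reaction energy beside it is a reaction energy in electronic energy between the separate, relaxed molecules of the two sides at B3LYP-D3(BJ)/6-31G(d)//B3LYP-D3(BJ)/def2-SVP in the gas phase that comes to -29.2 kcal/mol.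

Next in that family comes a barrier in electronic energy above the separated molecules at B3LYP-D3(BJ)/def2-TZVP//B3LYP-D3(BJ)/def2-SVP in the gas phase that comes to 13.4 kcal/mol. Against our starting point, in electronic energy in the gas phase, the change from B3LYP-D3(BJ)/def2-SVP to B3LYP-D3(BJ)/def2-TZVP//B3LYP-D3(BJ)/def2-SVP raises the barrier, counted from the separated molecules, by 4.4 kcal/mol. Here the step comes with a reaction energy in electronic energy between the separate, relaxed molecules of the two sides at B3LYP-D3(BJ)/def2-TZVP//B3LYP-D3(BJ)/def2-SVP in the gas phase that comes to -20.2 kcal/mol.

We turn to the range-separated level on the same basis set as the geometry. It yields a barrier in electronic energy above the separated molecules at ωB97X-D/def2-SVP//B3LYP-D3(BJ)/def2-SVP in the gas phase that comes to 13.0 kcal/mol, and in electronic energy in the gas phase, the change from B3LYP-D3(BJ)/def2-SVP to ωB97X-D/def2-SVP//B3LYP-D3(BJ)/def2-SVP raises the barrier, counted from the separated molecules, by 4.0 kcal/mol. Its companion is a reaction energy in electronic energy between the separate, relaxed molecules of the two sides at ωB97X-D/def2-SVP//B3LYP-D3(BJ)/def2-SVP in the gas phase that comes to -31.9 kcal/mol.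

Two levels remain, a pair of one family. For one of them the board shows a barrier in electronic energy above the separated molecules at M06-2X/6-31G(d)//B3LYP-D3(BJ)/def2-SVP in the gas phase that comes to 11.6 kcal/mol. Set against the geometry's level, in electronic energy in the gas phase, the change from B3LYP-D3(BJ)/def2-SVP to M06-2X/6-31G(d)//B3LYP-D3(BJ)/def2-SVP raises the barrier, counted from the separated molecules, by 2.6 kcal/mol. The product side lies at a reaction energy in electronic energy between the separate, relaxed molecules of the two sides at M06-2X/6-31G(d)//B3LYP-D3(BJ)/def2-SVP in the gas phase that comes to -35.3 kcal/mol.

For the other we note a barrier in electronic energy above the separated molecules at M06-2X/6-311+G(d,p)//B3LYP-D3(BJ)/def2-SVP in the gas phase that comes to 14.2 kcal/mol, with a reaction energy in electronic energy between the separate, relaxed molecules of the two sides at M06-2X/6-311+G(d,p)//B3LYP-D3(BJ)/def2-SVP in the gas phase that comes to -30.6 kcal/mol. And for the last shift, in electronic energy in the gas phase, the change from B3LYP-D3(BJ)/def2-SVP to M06-2X/6-311+G(d,p)//B3LYP-D3(BJ)/def2-SVP raises the barrier, counted from the separated molecules, by 5.1 kcal/mol.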